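The bonds to make and break, named by atom label, are read off the drawing: `C/[N:3]=[CH:6]/[CH-:9][N+:5]#[C:7]C#N>>C[n:3]1[cH:6][cH:9][n:5][c:7]1C#N`. As drawn, from left to right, this step is a ring closure of a C-imidoyl nitrile ylide to an imidazole. On the left stands an open chain. N3 carries a methyl group and has a double bond to C6, C6 is joined to C9, and C9 is joined to N5. C6 and C9 each carry one hydrogen. C9 bears the formal negative charge and N5 the formal positive charge. N5 has a triple bond to C7, and C7 carries the cyano group. On the right stands a neutral five-membered ring of N3, C6, C9, N5 and C7, an imidazole with the methyl group on N3 and the cyano group on C7. C7-N3 is the new bond, and no bond breaks outright. C6-N3 drops to a single bond, C9-C6 rises to a double bond, and the triple bond C7-N5 drops to a double bond. One set of geometries, optimised at B3LYP-D3(BJ)/def2-SVP, serves both levels; a reaction energy is the difference between the reactant and the product, each at its lowest located minimum; electronic energies in the gas phase are used throughout. This step's reaction energy is -66.8 kcal/mol at M06-2X/def2-TZVP and -68.5 kcal/mol at ωB97M-V/def2-TZVP: a shift of -1.7 kcal/mol. Over 77 counted steps of this class, the same change of level shifts the reaction energy by -1.7 kcal/mol in the median, by -2.6 kcal/mol to -1.3 kcal/mol in eight of ten; this step is among those counted and lies inside that span. For a further step of this class, take 1.7 kcal/mol off the value at M06-2X/def2-TZVP, and the result estimates that step's reaction energy at ωB97M-V/def2-TZVP; 0.9 kcal/mol is the margin (how far that span reaches from its median); the margin tells how well the one level can stand in for the other in this class, not how accurate either is; in this class the margin exceeds half of the median shift (0.9 kcal/mol against 1.7 kcal/mol): eight of ten counted steps shift the same way, by anything from -2.6 kcal/mol to -1.3 kcal/mol, so the rule gives the direction rather than the size. Worked on this step, -66.8 kcal/mol less 1.7 kcal/mol makes -68.5 kcal/mol: the value at ωB97M-V/def2-TZVP, to the tenth; without the median shift the two values lie 1.7 kcal/mol apart.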